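The reactant `[H]/[N:9]=[CH:5]\[CH:6]=[C:7](\C)N` is a chain of four reacting atoms. N9, which carries one hydrogen, is drawn with a double bond to C5. C5 is a carbon with one hydrogen and is linked by a single bond to C6, also a carbon with one hydrogen. C6 in turn is drawn with a double bond to C7, and C7 bears a methyl group and an amino group. In the product `C[C@@:7]1(N)[C@@H:5]2[NH:9][C@@H:6]21` two three-membered rings share the bond between C5 and C6. Two bonds form: C7-C5 closes the all-carbon ring and C6-N9 closes the ring that holds nitrogen. C7-C6 drops to a single bond, and C5-N9 drops to a single bond as well. C7 ends with four substituents other than hydrogen.

What would one expect from these structures alone? The forecaster reasoned that two pi bonds are given up for two sigma bonds in small rings, so that the product should lie high above the reactant. From that it expected a late transition state and a high barrier. The forecaster argued that the two new bonds are not equivalent. It reasoned that C7-C5 joins two carbons and could begin as the two pi systems pyramidalise toward each other. The nitrogen end, in the forecaster's view, would need to reorganise its lone pair region, and C6-N9 was therefore expected to close second. The forecaster pictured a path in two stages through a single transition state, with C7-C5 expected to be made in one stage and C6-N9 expected to shut in the other.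

Two conventions are needed to follow the path: by bond order is meant the Wiberg bond order in the IAO basis, by charge the IAO charge, and energies are given in electronic energy at B3LYP-D3(BJ)/def2-SVP in the gas phase, unless something else is named, and a barrier is counted from the minimum at the reactant end of the path. The place to look at on the way up is the pair of contacts across the chain, from C7 to C5 and from C6 to N9. In the calculation, 49% into the stretch of the path in which the bonds change, the electronic energy at B3LYP-D3(BJ)/def2-SVP in the gas phase stands at 89.0 kcal/mol above the minimum at the reactant end of the path; C7-C5 is 1.75 Å long (bond order 0.57), C6-N9 is 2.73 Å long (0.09). Where does the saddle point stand relative to this point? The computed path shows that the transition state comes at 73% of the stretch of the path in which the bonds change. There the four reacting atoms form a ring of four atoms, and at the transition state, C6-N9 is less advanced than C7-C5. On the position of the saddle point, the blind forecast that the transition state would be late does not hold: judged by how far the bond changes have come, the transition state is central.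

The energy at the top of the path comes out as a barrier of 91.7 kcal/mol in electronic energy above the minimum at the reactant end of the path at B3LYP-D3(BJ)/def2-SVP in the gas phase. A single-point energy on the same geometry yields a barrier of 84.6 kcal/mol in electronic energy above the minimum at the reactant end of the path at ωB97M-V/def2-TZVP//B3LYP-D3(BJ)/def2-SVP in the gas phase. As to the height, the blind forecast of 68.0 kcal/mol for the barrier in electronic energy above the minimum at the reactant end of the path at B3LYP-D3(BJ)/def2-SVP in the gas phase lies 23.7 kcal/mol under the calculated value.

Beyond the saddle point the contact to watch is the one between C6 and N9. Close to the product end, 99% into the stretch of the path in which the bonds change, the electronic energy at B3LYP-D3(BJ)/def2-SVP in the gas phase stands at 67.6 kcal/mol above the minimum at the reactant end of the path; C7-C5 is 1.48 Å long (bond order 0.95), C6-N9 is 1.71 Å long (0.85). How are the two closures spaced along the path? The bond orders show that C7-C5 reaches half of its change at 45% of the stretch of the path in which the bonds change, whereas C6-N9 reaches half of its change at 84% of that stretch. The blind forecast that C7-C5 would change before C6-N9 along the path holds: along the path C7-C5 changes before C6-N9. With regard to the form of the path as a whole, the forecast that the path would run in two stages does not hold: the path runs in one stage.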